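The bonds to be made and broken in `FC(F)[CH2:8][OH:6].C1CC[C:2](=[O:1])C1>>FC(F)[CH:8]=[O:6].C1CC[CH:2]([OH:1])C1` are four: H8-C2 and H6-O1 form, and H8-C8 and O6-H6 break. As drawn, from left to right, this step is an uncatalysed transfer of two hydrogens from an alcohol to a carbonyl group. The alcohol `[OH:6][CH2:8]C(F)F` carries the two transferred hydrogens on neighbouring atoms: C8 bears O6, H8, one further hydrogen and a difluoromethyl group, and O6 bears H6. The ketone `[O:1]=[C:2]1CCCC1` is a five-membered carbocycle in which the carbonyl carbon C2 is double-bonded to O1 and joined to two ring methylene groups. H8 passes from C8 to C2, and H6 passes from O6 to O1. C8-O6 rises to a double bond, and C2-O1 drops to a single bond. The products are the aldehyde `[O:6]=[CH:8]C(F)F`, in which C8 is the carbonyl carbon, and cyclopentanol `[OH:1][CH:2]1CCCC1`, in which C2 bears the former H8 and O1 bears the former H6. C8 has four neighbours in the alcohol and three in the aldehyde; C2 has three in the ketone and four in cyclopentanol. Barriers are told in electronic energy, at B3LYP-D3(BJ)/def2-SVP; the geometries are those optimised in the gas phase, and a solvent model enters by single-point energies on them; barriers are heights above the separated molecules. For this step the calculation gives a barrier of 25.0 kcal/mol in the gas phase and of 28.0 kcal/mol in a conductor-like polarizable continuum model of acetonitrile, and the shift is +3.0 kcal/mol. Across the 249 steps counted in this class, the median of the shifts is +2.4 kcal/mol, and +1.7 kcal/mol to +3.0 kcal/mol is the span of eight in ten; this step, itself counted, lies at the upper edge of that span. As for a further step of this class, the barrier in the conductor-like model of acetonitrile is estimated as the one in the gas phase plus 2.4 kcal/mol; the margin that goes with the estimate is 0.7 kcal/mol (so far does the span reach from its median); such a margin leaves the continuum model's own error aside. This step's barrier by the rule is 25.0 kcal/mol plus 2.4 kcal/mol, which is 27.4 kcal/mol, while the conductor-like model of acetonitrile gives 28.0 kcal/mol, and that leaves 0.6 kcal/mol, inside the margin; the barrier in the gas phase, left as it is, lies 3.0 kcal/mol from the value computed in the conductor-like model of acetonitrile. On the same geometries the more reliable ωB97M-V/def2-TZVP gives this step a gas-phase barrier of 35.4 kcal/mol.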